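`CS[C@H]1C[C@@H:8]2[CH:6]=[N:4][C@@:9]1(c1ccccc1)[N:5]=[N:7]2`

The bonds to account for are C9-N5 and N7-C8, in the reaction `CS[C@H]1C[C@@H:8]2[CH:6]=[N:4][C@@:9]1(c1ccccc1)[N:5]=[N:7]2>>CS[C@H]1C[CH:8]=[CH:6][N:4]=[C:9]1c1ccccc1.[N:7]#[N:5]`. Both break, and no bond forms between atoms that are unbonded in the reactant. The reactant, `CS[C@H]1C[C@@H:8]2[CH:6]=[N:4][C@@:9]1(c1ccccc1)[N:5]=[N:7]2`, is a bicycle with C8 and C9 as its two bridgehead carbons. Three bridges of two atoms each join them: N5 and N7, doubly bonded to each other; C6 and N4, also doubly bonded to each other; and a saturated pair, made up of a methylene carbon and a carbon carrying a methylthio group. Any two of these bridges, with C8 and C9, make up a six-membered ring. On the product side stand `N#N` and `CS[C@H]1C[CH:8]=[CH:6][N:4]=[C:9]1c1ccccc1`, the latter a single six-membered ring with N4 as its one ring nitrogen.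

As drawn, from left to right, this step is a retro-Diels-Alder loss of dinitrogen from the bicyclic adduct of an azine and an alkene.

Now the step, atom by atom. Breaking C9-N5 and N7-C8 cuts the two-nitrogen bridge out of the bicycle at both of its ends, and the N5-N7 bond rises to a triple bond in the departing molecule. The remaining ring then has a new bonding pattern along the chain C9, N4, C6, C8. The C6-N4 bond drops to a single bond, the C9-N4 bond rises to a double bond, and the C8-C6 bond rises to a double bond. That chain thus ends up with double bonds at both of its ends and a single bond in the middle.

The two carbons that give up their nitrogen are unlike as drawn. C9 carries a phenyl group and no hydrogen, and its ring neighbour is the carbon carrying the methylthio group. C8 carries one hydrogen, and its ring neighbour is the methylene carbon. C6 also carries one hydrogen. The phenyl group stays on C9 in the product, where C9 is doubly bonded to N4. The methylthio group stays on its own carbon, which is a stereocentre on both sides of the reaction. C8 and C9 are drawn as stereocentres in the reactant, and neither is one in the product ring.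

A bond's progress is the share made of its change in Wiberg bond order from end to end of the path; the energies, electronic, in the gas phase, at B3LYP-D3(BJ)/def2-SVP, count from the minimum at the reactant end of the path.

9.5 kcal/mol is the barrier, -36.5 kcal/mol the reaction energy.

The saddle point in numbers: C9-N5 1.84 Å (bond order 0.56) and N7-C8 1.79 Å (bond order 0.60).

On the mean the two breaking bonds have come 38% of their way at the saddle point; the 376 steps of its class computed alike show a median of 39%, eight of ten between 36% and 42%: this step lies inside that span.

Of these steps the half with a reaction energy of -35.3 kcal/mol or under has its saddle points at a median of 38%, the other half at 39%: within a point of each other: in this class the two halves do not part; this step is of the more downhill half.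

Its class beside two others computed alike, in the order of their median reaction energies; each gives that median and the median of how far the bonds have come at the saddle points: this step's class, 376 steps: -35.3 kcal/mol, 39%; a haloboration of an alkyne, boron and the halogen adding to one side over four centres, 35 steps: -12.2 kcal/mol, 41%; a retro-hetero-Diels-Alder loss of carbon dioxide from a 3,6-dihydro-2-pyranone to a diene, 494 steps: -0.4 kcal/mol, 53%.

In this step's class the bonds have come within 3 points of the class's median in eight of ten or more of the steps: so much to allow for on a next step of the class.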